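`CC(C)O[C@H:7]1[CH:3]=[C:1](C)[O:4]1`

The isopropoxy group sits on C7 and the methyl group on C1, and the ring oxygen O4 is bonded to both of those carbons in the step `CC(C)O[C@H:7]1[CH:3]=[C:1](C)[O:4]1>>CC(C)O/[CH:7]=[CH:3]/[C:1](C)=[O:4]`. C7 also carries one hydrogen, and so does C3, the ring carbon between C7 and C1. The starting material is a four-membered ring with a double bond between C1 and C3. The product has no ring: the O4-C7 bond breaks, O4-C1 rises to a double bond, C3-C7 rises to a double bond, and C1-C3 drops to a single bond. The isopropoxy group stays on C7 and the methyl group stays on C1 from one side of the arrow to the other.

The step drawn here, read from left to right, is a four-electron ring opening of a 2H-oxete.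

As somebody deciding whether to make this ring at all, I want two numbers. How high is the barrier to opening, and what is the energy gap between the ring and the open chain? And what does each level of theory give for those two numbers?

The saddle point and the minima on both sides were optimised at B3LYP-D3(BJ)/def2-SVP, and every other level here is a single point on those geometries. Energies are given in electronic energy at B3LYP-D3(BJ)/def2-SVP in the gas phase, unless something else is named, and a barrier is counted from the reactant at its lowest located minimum. For the ring opening, the calculation arrives at a barrier in electronic energy above the reactant at its lowest located minimum at B3LYP-D3(BJ)/def2-SVP in the gas phase that comes to 10.0 kcal/mol. Between the two sides stands a reaction energy in electronic energy between the separate, relaxed molecules of the two sides at B3LYP-D3(BJ)/def2-SVP in the gas phase that comes to -29.0 kcal/mol.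

Start with the same functional and a new basis set. That single point has a barrier in electronic energy above the reactant at its lowest located minimum at B3LYP-D3(BJ)/def2-TZVP//B3LYP-D3(BJ)/def2-SVP in the gas phase that comes to 7.9 kcal/mol. Going from B3LYP-D3(BJ)/def2-SVP to B3LYP-D3(BJ)/def2-TZVP//B3LYP-D3(BJ)/def2-SVP, in electronic energy in the gas phase, lowers the barrier, counted from the reactant at its lowest located minimum, by 2.0 kcal/mol. For the two sides, the entry is a reaction energy in electronic energy between the separate, relaxed molecules of the two sides at B3LYP-D3(BJ)/def2-TZVP//B3LYP-D3(BJ)/def2-SVP in the gas phase that comes to -30.0 kcal/mol.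

Now keep that basis set and change the functional. The next single point has a barrier in electronic energy above the reactant at its lowest located minimum at PBE0-D3(BJ)/def2-TZVP//B3LYP-D3(BJ)/def2-SVP in the gas phase that comes to 11.7 kcal/mol. Going from B3LYP-D3(BJ)/def2-SVP to PBE0-D3(BJ)/def2-TZVP//B3LYP-D3(BJ)/def2-SVP, in electronic energy in the gas phase, raises the barrier, counted from the reactant at its lowest located minimum, by 1.8 kcal/mol. Its entry for the two sides is a reaction energy in electronic energy between the separate, relaxed molecules of the two sides at PBE0-D3(BJ)/def2-TZVP//B3LYP-D3(BJ)/def2-SVP in the gas phase that comes to -24.8 kcal/mol.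

Another functional comes in with a basis set of its own. Here the ring opening has a barrier in electronic energy above the reactant at its lowest located minimum at M06-2X/6-31G(d)//B3LYP-D3(BJ)/def2-SVP in the gas phase that comes to 16.3 kcal/mol. Going from B3LYP-D3(BJ)/def2-SVP to M06-2X/6-31G(d)//B3LYP-D3(BJ)/def2-SVP, in electronic energy in the gas phase, raises the barrier, counted from the reactant at its lowest located minimum, by 6.3 kcal/mol. The two sides are set apart by a reaction energy in electronic energy between the separate, relaxed molecules of the two sides at M06-2X/6-31G(d)//B3LYP-D3(BJ)/def2-SVP in the gas phase that comes to -25.0 kcal/mol.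

Keep that functional and change its basis set. This single point has a barrier in electronic energy above the reactant at its lowest located minimum at M06-2X/def2-TZVP//B3LYP-D3(BJ)/def2-SVP in the gas phase that comes to 14.8 kcal/mol. Going from B3LYP-D3(BJ)/def2-SVP to M06-2X/def2-TZVP//B3LYP-D3(BJ)/def2-SVP, in electronic energy in the gas phase, raises the barrier, counted from the reactant at its lowest located minimum, by 4.8 kcal/mol. The ring and the open chain stand at a reaction energy in electronic energy between the separate, relaxed molecules of the two sides at M06-2X/def2-TZVP//B3LYP-D3(BJ)/def2-SVP in the gas phase that comes to -25.6 kcal/mol.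

One functional remains. Its single point has a barrier in electronic energy above the reactant at its lowest located minimum at ωB97M-V/def2-TZVP//B3LYP-D3(BJ)/def2-SVP in the gas phase that comes to 12.6 kcal/mol. For ring and chain, it has a reaction energy in electronic energy between the separate, relaxed molecules of the two sides at ωB97M-V/def2-TZVP//B3LYP-D3(BJ)/def2-SVP in the gas phase that comes to -24.9 kcal/mol. Going from B3LYP-D3(BJ)/def2-SVP to ωB97M-V/def2-TZVP//B3LYP-D3(BJ)/def2-SVP, in electronic energy in the gas phase, raises the barrier, counted from the reactant at its lowest located minimum, by 2.7 kcal/mol.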